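I start with what is drawn. `CCOC(=O)C[S:2]C` has S2 between a methyl group and a methylene that carries the ethyl ester group. `C=CC[CH2:7][Br:5]` has Br5 on C7, a methylene at the end of a chain of four carbons, with a carbon-carbon double bond at the other end. I write the whole step down: `CCOC(=O)C[S:2]C.C=CC[CH2:7][Br:5]>>C=CC[CH2:7][S@@+:2](C)CC(=O)OCC.[Br-:5]`. S2-C7 forms. C7-Br5 breaks. On the right I count three carbons on S2, a positive formal charge on that atom, and a free bromide anion.

As drawn, from left to right, this step is a bimolecular alkylation of a sulfide by an alkyl halide to a sulfonium salt.

One saddle point lies between these two ends. How high is it? Which kind of energy do I quote for it? From which zero do I count? I settle the convention now, and then I vary it one item at a time.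

What follows is electronic energy at ωB97M-V/def2-TZVP on geometries from B3LYP-D3(BJ)/ma-def2-SVP (with p functions on hydrogen) in a conductor-like polarizable continuum model of acetonitrile wherever nothing else is named, with each barrier counted from the separated molecules; the geometries were optimised in that medium too.

My starting value for the step is a 20.1 kcal/mol barrier in electronic energy above the separated molecules at ωB97M-V/def2-TZVP//B3LYP-D3(BJ)/ma-def2-SVP (with p functions on hydrogen) in a conductor-like polarizable continuum model of acetonitrile.

Zero-point energy is the next kind, and with it the step has a 20.2 kcal/mol barrier in electronic energy with zero-point energy above the separated molecules at ωB97M-V/def2-TZVP//B3LYP-D3(BJ)/ma-def2-SVP (with p functions on hydrogen) in a conductor-like polarizable continuum model of acetonitrile. Enthalpy comes after that, and there I find a 20.6 kcal/mol barrier in enthalpy above the separated molecules at ωB97M-V/def2-TZVP//B3LYP-D3(BJ)/ma-def2-SVP (with p functions on hydrogen) in a conductor-like polarizable continuum model of acetonitrile. Now free energy. The calculation places the saddle point at a 30.3 kcal/mol barrier in free energy (harmonic, 1 atm) above the separated molecules at ωB97M-V/def2-TZVP//B3LYP-D3(BJ)/ma-def2-SVP (with p functions on hydrogen) in a conductor-like polarizable continuum model of acetonitrile. I turn to the low modes, and the count becomes a 32.8 kcal/mol barrier in free energy (low modes after Grimme, 1 atm) above the separated molecules at ωB97M-V/def2-TZVP//B3LYP-D3(BJ)/ma-def2-SVP (with p functions on hydrogen) in a conductor-like polarizable continuum model of acetonitrile.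

One choice remains for the free energy. A standard state says at which pressure or concentration each dissolved species is counted when its free energy is quoted. On the molar standard state, the harmonic treatment gives a 28.5 kcal/mol barrier in free energy (harmonic, 1 M) above the separated molecules at ωB97M-V/def2-TZVP//B3LYP-D3(BJ)/ma-def2-SVP (with p functions on hydrogen) in a conductor-like polarizable continuum model of acetonitrile. With the low modes after Grimme, the same choice gives a 30.9 kcal/mol barrier in free energy (low modes after Grimme, 1 M) above the separated molecules at ωB97M-V/def2-TZVP//B3LYP-D3(BJ)/ma-def2-SVP (with p functions on hydrogen) in a conductor-like polarizable continuum model of acetonitrile.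

So much for the kinds of energy. Every value so far starts from the separated molecules. The two partners also form a complex, and that minimum at the reactant end of the path is a zero of its own. Counting from there, I have a 23.1 kcal/mol barrier in electronic energy above the complex of the two partners at ωB97M-V/def2-TZVP//B3LYP-D3(BJ)/ma-def2-SVP (with p functions on hydrogen) in a conductor-like polarizable continuum model of acetonitrile. The free energy from that zero, with the low modes treated, comes to a 22.7 kcal/mol barrier in free energy (low modes after Grimme, 1 atm) above the complex of the two partners at ωB97M-V/def2-TZVP//B3LYP-D3(BJ)/ma-def2-SVP (with p functions on hydrogen) in a conductor-like polarizable continuum model of acetonitrile.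

How far apart do the two zeros lie? Counted from the complex of the two partners the barrier in electronic energy at B3LYP-D3(BJ)/ma-def2-SVP (with p functions on hydrogen) in a conductor-like polarizable continuum model of acetonitrile is 4.2 kcal/mol higher than counted from the separated molecules. One caution: in a basis of this size each partner borrows the other's basis functions once the two are close, which lowers the complex and the transition state by a few kcal/mol against the separated molecules (basis-set superposition).

Where does the step lead? I go to the far end of the path, the minimum on the product side.

The path has a reaction energy of -6.9 kcal/mol in electronic energy between the minima at the two ends of the path at B3LYP-D3(BJ)/ma-def2-SVP (with p functions on hydrogen) in a conductor-like polarizable continuum model of acetonitrile.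

The step has a reaction energy of -5.9 kcal/mol in electronic energy between the minima at the two ends of the path at ωB97M-V/def2-TZVP//B3LYP-D3(BJ)/ma-def2-SVP (with p functions on hydrogen) in a conductor-like polarizable continuum model of acetonitrile.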